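Let us write the step on the board: `C/[CH:9]=[CH:4]\[CH:6]=[O:3].CO[CH:1]=[CH2:2]>>CO[C@H:1]1[O:3][CH:6]=[CH:4][C@@H:9](C)[CH2:2]1`. The forecaster judged that the molecule with the carbonyl group would be electron-poor and that the methoxy group would make C2 electron-rich.

As drawn, from left to right, this step is a hetero-Diels-Alder reaction of a heterodiene with an alkene. Partner A is `C/[CH:9]=[CH:4]\[CH:6]=[O:3]`, which bears O3, C4, C6 and C9, and partner B is `[CH2:2]=[CH:1]OC`, which bears C1 and C2. We read the structures slowly. C9 carries the methyl group and is doubly bonded to C4, and C6 carries O3 as a carbonyl oxygen. C1 carries the methoxy group, and C2 is the methylene end. The product ring holds six atoms: C1, O3, C6, C4, C9 and C2. Two bonds form, C9-C2 and O3-C1. C4-C6 rises to a double bond, while C9-C4, C6-O3 and C2-C1 each drop to a single bond.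

The forecaster reasoned that C2 would be the natural nucleophile and C9 the natural electrophile. It reasoned that C1 should take up the developing positive charge and should join O3. The forecaster expected C9-C2 to carry most of the electronic reorganisation and to be short at the transition state because it would join the best donor and acceptor sites. O3-C1 should stay long because oxygen would be a poor nucleophile toward the cationic carbon until C9-C2 had developed. The forecaster thought the methyl group on C9 would slightly hinder approach there and mildly raise the barrier. The forecaster concluded that the transition state would be early because one bond would be barely begun and the geometry would still resemble the separated partners.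

Now we turn to the optimised structure, beginning with the carbon-carbon bond. We start from the finished bond, with C9-C2 measuring 1.54 Å at the product end of the path. The calculation then has C9-C2 measuring 2.01 Å at the transition state. The forecast of 2.05 Å for C9-C2 turned out 0.04 Å too long, which counts as a hit.

The carbon-oxygen bond comes next, with O3-C1 measuring 1.42 Å at the product end of the path. The optimised geometry has O3-C1 measuring 2.40 Å at the transition state. The forecast of 2.60 Å for O3-C1 turned out 0.20 Å too long.

Lengths are one ruler, and we want a second one as well: bond orders are Wiberg bond orders in the IAO basis, at B3LYP-D3(BJ)/def2-SVP. For the two new bonds we write down a C9-C2 bond order of 0.49 at the transition state and an O3-C1 bond order of 0.17. The bonds inside partner A show a C4-C6 bond order of 1.38, a C9-C4 bond order of 1.33 and a C6-O3 bond order of 1.53. Partner B contributes a C2-C1 bond order of 1.41. On the board we can now mark the progress of each new bond: C9-C2 has covered 49% of the way to its product bond order, and O3-C1 has covered 18% of the way to its product bond order. On average the two forming bonds stand at 34% of their change in bond order. The blind forecast that the transition state would be early holds: the transition state is early.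

That leaves the energies, and we fix the convention before we write any of them down: unless something else is named, an energy here is an electronic energy at ωB97M-V/def2-TZVP on geometries from B3LYP-D3(BJ)/def2-SVP in the gas phase and a barrier is counted from the complex of the two partners. Reaching this geometry takes 22.0 kcal/mol of electronic energy to distort partner A into its transition-state shape at B3LYP-D3(BJ)/def2-SVP in the gas phase. Alongside it stands 10.8 kcal/mol of electronic energy to distort partner B into its transition-state shape at B3LYP-D3(BJ)/def2-SVP in the gas phase. Against these two costs we set an electronic interaction energy of -18.9 kcal/mol between the two distorted partners at the transition state at B3LYP-D3(BJ)/def2-SVP in the gas phase. The 22.0 kcal/mol of electronic energy to distort partner A, the 10.8 kcal/mol of electronic energy to distort partner B and the electronic interaction energy of -18.9 kcal/mol between them add up to the barrier of 13.9 kcal/mol in electronic energy above the separated molecules at B3LYP-D3(BJ)/def2-SVP in the gas phase. For the whole step we note a -31.8 kcal/mol reaction energy between the minima at the two ends of the path, in electronic energy at ωB97M-V/def2-TZVP//B3LYP-D3(BJ)/def2-SVP in the gas phase. Last we ask for the height of the step, and the calculation gives a barrier of 22.7 kcal/mol above the complex of the two partners, in electronic energy at ωB97M-V/def2-TZVP//B3LYP-D3(BJ)/def2-SVP in the gas phase. The blind forecast of 21.0 kcal/mol for the barrier in electronic energy above the complex of the two partners at ωB97M-V/def2-TZVP//B3LYP-D3(BJ)/def2-SVP in the gas phase turned out 1.7 kcal/mol too low, which counts as a hit.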